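`C[C:3]#[N+:5][S-:2].CC[C:7]#[C:9]C(=O)OC`

A methyl group sits on C3 of the nitrile sulfide `C[C:3]#[N+:5][S-:2]`, and the drawing places a formal positive charge on N5 and a formal negative charge on S2. In the alkyne `CC[C:7]#[C:9]C(=O)OC`, an ethyl group sits on C7 and a methyl ester group, attached through its carbonyl carbon, sits on C9. The product side holds one molecule, `CC[c:7]1[s:2][n:5][c:3](C)[c:9]1C(=O)OC`, with a five-membered ring that contains sulfur and nitrogen and carries no formal charge. The step drawn here, read from left to right, is a 1,3-dipolar cycloaddition of a nitrile sulfide to an alkyne. C3 and S2 are the two termini of the nitrile sulfide, and C7 and C9 are the two carbons of the alkyne triple bond. C3-C9 forms between the methyl-bearing carbon of the nitrile sulfide and the ester-bearing carbon of the alkyne. S2-C7 forms between the sulfur and the ethyl-bearing carbon. No connection between two atoms is gone on the product side. C3-N5 is drawn as a triple bond in the nitrile sulfide and as a ring bond in the product. C9-C7, likewise a triple bond in the alkyne, becomes a ring bond. Three ring atoms come from the nitrile sulfide and two from the alkyne. The atoms of both reactants all stand in the product, and no fragment leaves. Geometries, harmonic frequencies and energies are all computed at B3LYP-D3(BJ)/def2-SVP in the gas phase; throughout this class two molecules become one; the two reaction energies told here are taken between the separate, relaxed molecules of the two sides, as the product side's energy less the reactant side's. The electronic reaction energy of this step, -84.9 kcal/mol, becomes -80.5 kcal/mol with zero-point energy: the correction amounts to +4.4 kcal/mol. Zero-point energy is what vibrations hold even at absolute zero; two molecules end as one, so free motion has turned into further vibrations, and the product side holds more zero-point energy. Over 22,029 computed steps of every class in which two molecules become one (up to 28 non-hydrogen atoms), the middle one of the corrections is +4.5 kcal/mol; four in five stay between +3.4 kcal/mol and +5.6 kcal/mol; a step of an unknown class can go by this: add 4.5 kcal/mol to its electronic reaction energy, give or take 1.1 kcal/mol. That count is mostly of cycloadditions, though, and a whole class of any kind can lie outside its margin. In this one class 396 steps are counted: median correction +4.1 kcal/mol, four fifths of them between +3.6 kcal/mol and +4.8 kcal/mol; this step lies inside that range. For a further step of the class: add 4.1 kcal/mol to its electronic reaction energy to obtain the one with zero-point energy; margin 0.7 kcal/mol (how far that range reaches from its median); a margin here is on the correction alone, not on the reaction energy's own accuracy. Worked on this step, the rule by the count of molecules gives -80.4 kcal/mol; computed: -80.5 kcal/mol; 0.1 kcal/mol apart, inside the count's margin of 1.1 kcal/mol. With the class known, -84.9 kcal/mol plus 4.1 kcal/mol comes to -80.8 kcal/mol, which leaves 0.3 kcal/mol to the computed -80.5 kcal/mol, inside the class's margin of 0.7 kcal/mol; the nearer estimate is the coarser one.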